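`Cl[C:2]1=[C:5](Cl)[C:8](=[O:6])[C:9](=[O:1])[O:10]1`

A: Both reactions start from a five-membered ring that holds one ring oxygen, two neighbouring carbonyl carbons, and a chlorine on the ring carbon beside them. In both, C9 leaves with O1 as carbon monoxide: O10-C9 and C9-C8 break, and the ring opens. O10-C2 rises to a double bond, C8-C5 rises to a double bond, C9-O1 rises to a triple bond, and C5-C2 drops to a single bond. For the chloro member, the labelled step is `Cl[C:2]1=[C:5](Cl)[C:8](=[O:6])[C:9](=[O:1])[O:10]1>>[O+:1]#[C-:9].Cl[C:2](=[O:10])[C:5](Cl)=[C:8]=[O:6]`.

B: And the one change?

A: The group on C2: chlorine in `[O:1]=[C:9]1[O:10][C:2](Cl)=[C:5](Cl)[C:8]1=[O:6]`, isopropyl in `CC(C)[C:2]1=[C:5](Cl)[C:8](=[O:6])[C:9](=[O:1])[O:10]1`. C2 itself neither forms nor breaks a bond. It is the neighbour of O10, which loses its bond to C9.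

B: Then these are the questions. How high is the barrier in each member? How far have the two breaking bonds come at the transition state, and which of them stands further along? What charge sits on C9, the atom that leaves?

A: Start with the barrier. Throughout, the level is ωB97M-V/def2-TZVP//B3LYP-D3(BJ)/def2-SVP in the gas phase and the energies are given in electronic energy, unless something else is named; a barrier is counted from the reactant at its lowest located minimum. In the calculation, going from the isopropyl member to the chloro member lowers the barrier in electronic energy above the reactant at its lowest located minimum at ωB97M-V/def2-TZVP//B3LYP-D3(BJ)/def2-SVP in the gas phase by 8.6 kcal/mol, from 31.0 kcal/mol to 22.4 kcal/mol.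

B: Now the transition states. O10-C9 starts at the neighbour of C2, and C9-C8 lies beyond it. How far have those two come?

A: For this and for what comes next, charges are IAO charges and bond orders are Wiberg bond orders in the IAO basis, at B3LYP-D3(BJ)/def2-SVP. Taking the two bonds as a pair, the mean share of their change in bond order that the two breaking bonds have made at the transition state of the chloro member, 68%, is smaller than that at the transition state of the isopropyl member, 74%. Within the chloro member, O10-C9 is further along than C9-C8 at the transition state of the chloro member.

B: How evenly do the bonds change, and where on the path do the saddle points stand?

A: On evenness, the synchronicity at the transition state of the chloro member, 0.78, is smaller than that at the transition state of the isopropyl member, 0.90. On position, the transition state is late in both members.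

B: Where does each step end?

A: With carbon monoxide and the open chain apart, the reaction energy in electronic energy between the separate, relaxed molecules of the two sides at ωB97M-V/def2-TZVP//B3LYP-D3(BJ)/def2-SVP in the gas phase for the isopropyl member, 19.0 kcal/mol, is higher than that for the chloro member, 6.9 kcal/mol.

B: What do the energies from the geometry optimisation give for the barriers?

A: The barrier in electronic energy above the reactant at its lowest located minimum at B3LYP-D3(BJ)/def2-SVP in the gas phase for the isopropyl member, 30.7 kcal/mol, is higher than that for the chloro member, 21.6 kcal/mol.

B: Now the charges at the two atoms that hold on to C9 in the reactant's ring, O10 and C8.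

A: At the oxygen end, the charge on O10 at the transition state of the chloro member, -0.38 e, is more positive than that at the transition state of the isopropyl member, -0.41 e. At the carbon end, the charge on C8 at the transition state of the isopropyl member, 0.43 e, is more positive than that at the transition state of the chloro member, 0.40 e.

B: And the leaving carbon itself?

A: The charge on C9 at the transition state of the chloro member, 0.32 e, is more positive than that at the transition state of the isopropyl member, 0.25 e.

B: Does the barrier go with the charge on C9 at the transition state in this pair?

A: In this pair the lower barrier in electronic energy above the reactant at its lowest located minimum at ωB97M-V/def2-TZVP//B3LYP-D3(BJ)/def2-SVP in the gas phase goes with the more positive charge on C9 at the transition state.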